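Question: across the four members of this ring closure, written for the cyclopropyl member as `FC(F)(F)[C:4]([CH:5]=[CH2:7])=[CH2:3].C/[N:9]=[CH:1]/C1CC1>>C[N:9]1[CH2:3][C:4](C(F)(F)F)=[CH:5][CH2:7][C@@H:1]1C1CC1`, which quantity changes along with the barrier when the group on C1 is varied?

Two bonds have to be made, C7-C1 and C3-N9, and they are the same two in every member. No pair of atoms comes apart in the drawing. Of the drawn double bonds, C4-C3 drops to a single bond, C7-C5 drops to a single bond and C1-N9 drops to a single bond, while C5-C4 rises to a double bond. The reacting atoms C1, N9, C3, C4, C5 and C7 form a ring of six atoms at the transition state.

The diene is common to all members: `[CH2:7]=[CH:5][C:4](=[CH2:3])C(F)(F)F`, with its trifluoromethyl group on C4 and with C3 and C7 as its two outer carbons. The product of the cyclopropyl member, `C[N:9]1[CH2:3][C:4](C(F)(F)F)=[CH:5][CH2:7][C@@H:1]1C1CC1`, has the new ring as drawn: N9 bears a methyl group, C3 and C7 are methylene carbons, C4 keeps the trifluoromethyl group, and a double bond joins C4 and C5.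

The dienophile is what changes, and the change sits on C1 alone. The four dienophiles are `C/[N:9]=[CH:1]/C1CC1`, `C/[N:9]=[CH:1]/C1OCCO1`, `CC/[CH:1]=[N:9]/C` and `C/[N:9]=[CH:1]/c1ccncc1`. Each has a methyl group on N9 and a double bond between C1 and N9. The varied group is bonded directly to C1, one end of the new C7-C1 bond. N9, the dienophile's end of the new C3-N9 bond, is separated from the group by C1.

In all four members a carbon of the group is bonded to C1. Three of the groups are rings. The cyclopropyl group is a ring of three carbons. The 1,3-dioxolan-2-yl group is a ring of five atoms, joined to C1 through the ring carbon between its two oxygens. The 4-pyridyl group is a ring of six atoms with double bonds in it, and its nitrogen stands opposite the carbon bonded to C1. The ethyl group is an open chain. Grouped by elements, the cyclopropyl and ethyl groups hold carbon and hydrogen alone, whereas the 1,3-dioxolan-2-yl and 4-pyridyl groups also hold oxygen and nitrogen respectively.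

How high is the barrier in each member, and what else differs from one member to the next? For the energies, the level is ωB97M-V/def2-TZVP//B3LYP-D3(BJ)/def2-SVP in the gas phase, the energies are given in electronic energy and a barrier is counted from the separated molecules, unless something else is named. One pair to set side by side is the two saturated ring groups. The barrier in electronic energy above the separated molecules at ωB97M-V/def2-TZVP//B3LYP-D3(BJ)/def2-SVP in the gas phase for the cyclopropyl member, 17.9 kcal/mol, and that for the 1,3-dioxolan-2-yl member, 17.0 kcal/mol, are about the same. Another pair is the open chain and the ring with double bonds. The barrier in electronic energy above the separated molecules at ωB97M-V/def2-TZVP//B3LYP-D3(BJ)/def2-SVP in the gas phase for the ethyl member, 18.8 kcal/mol, is higher than that for the 4-pyridyl member, 17.3 kcal/mol. Over the four members the calculation has a range of 1.8 kcal/mol between the lowest and the highest value of the barrier in electronic energy above the separated molecules at ωB97M-V/def2-TZVP//B3LYP-D3(BJ)/def2-SVP in the gas phase in the series.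

The reaction energy is the next quantity to set beside these barriers. What is the energy change from the separate molecules to the new ring in each member? The calculation has a reaction energy for the cyclopropyl member of -36.1 kcal/mol in electronic energy between the separate, relaxed molecules of the two sides at ωB97M-V/def2-TZVP//B3LYP-D3(BJ)/def2-SVP in the gas phase. Next comes a reaction energy for the 1,3-dioxolan-2-yl member of -39.1 kcal/mol in electronic energy between the separate, relaxed molecules of the two sides at ωB97M-V/def2-TZVP//B3LYP-D3(BJ)/def2-SVP in the gas phase. Then there is a reaction energy for the ethyl member of -35.7 kcal/mol in electronic energy between the separate, relaxed molecules of the two sides at ωB97M-V/def2-TZVP//B3LYP-D3(BJ)/def2-SVP in the gas phase. Beside these stands a reaction energy for the 4-pyridyl member of -34.7 kcal/mol in electronic energy between the separate, relaxed molecules of the two sides at ωB97M-V/def2-TZVP//B3LYP-D3(BJ)/def2-SVP in the gas phase.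

Now the transition states themselves. For the bonds, the bond orders are of Wiberg's kind, in the IAO basis, at B3LYP-D3(BJ)/def2-SVP. As for their place on the path, the transition state is early in all four members.

How much of its change has the new bond at C1 made at that point? In rising order of the share of its change in bond order that C7-C1 has made at the transition state: the cyclopropyl member, 12%, and the 4-pyridyl member, 14%, and the ethyl member, 16%, about the same; the 1,3-dioxolan-2-yl member, 27%. And the new bond at N9, what share has it reached? In rising order of the share of its change in bond order that C3-N9 has made at the transition state: the 1,3-dioxolan-2-yl member, 47%; the ethyl member, 53%, and the 4-pyridyl member, 54%, and the cyclopropyl member, 57%, about the same.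

Another quantity is the distance across the forming bond at C1. How long is it in each member? In rising order of the length of C7-C1 at the transition state: the 1,3-dioxolan-2-yl member, 2.41 Å; the ethyl member, 2.74 Å; the 4-pyridyl member, 2.81 Å; the cyclopropyl member, 2.93 Å.

Within a single member, which of the two new bonds has come further? At the transition state of the cyclopropyl member, C3-N9 is further along than C7-C1, and at the transition state of the ethyl member, C3-N9 is further along than C7-C1. At the transition state of the 4-pyridyl member, C7-C1 is less advanced than C3-N9.

How evenly do the two new bonds change? The calculation assigns a synchronicity of 0.74 at the transition state of the 1,3-dioxolan-2-yl member and a synchronicity of 0.47 at the transition state of the ethyl member. The other two members come with a synchronicity of 0.42 at the transition state of the 4-pyridyl member and a synchronicity of 0.35 at the transition state of the cyclopropyl member.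

What is the mean position of the pair in each member? On average the two forming bonds stand at 37% of their change in bond order at the transition state of the 1,3-dioxolan-2-yl member, and on average the two forming bonds stand at 35% of their change in bond order at the transition state of the cyclopropyl member. On average the two forming bonds stand at 34% of their change in bond order at the transition state of the 4-pyridyl member, and on average the two forming bonds stand at 34% of their change in bond order at the transition state of the ethyl member.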